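In the reaction `CC(=O)O[C:1]1=[CH:3][C:4](=O)[C@@H:8]1F>>CC(=O)O/[C:1]([CH:3]=[C:4]=O)=[CH:8]/F`, the groups on the reacting atoms can be read directly from the structures. C1 bears an acetoxy group, bonded through its ester oxygen, and C3 bears one hydrogen. C4 bears the carbonyl oxygen. C8 bears a fluorine and a hydrogen, and it is the one stereocentre of the reactant as drawn. C8 is bonded to both C1 and C4, so the fluorine stands next to the acetoxy-bearing carbon on one side and the carbonyl carbon on the other. The atoms of the acetyl part of the ester carry no labels, and none of its bonds changes in the reaction as drawn.

The step drawn here, read from left to right, is an electrocyclic ring opening of a cyclobutenone to a vinylketene.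

The reactant `CC(=O)O[C:1]1=[CH:3][C:4](=O)[C@@H:8]1F` holds a ring of four members, all of them carbon, with one ketone and one carbon-carbon double bond. The ring double bond lies between C1 and C3, so the acetoxy group stands on an alkene carbon. The ketone carbon C4 is joined to C3 on one side and to the fluorine-bearing C8 on the other. The bond that breaks is C4-C8, the ring bond between the ketone carbon and the fluorine-bearing carbon. The remaining changes run along the chain of C4, C3, C1 and C8. C4-C3 rises to a double bond, and C4 keeps its oxygen, which gives the ketene unit. C3-C1 drops to a single bond. C1-C8 rises to a double bond.

The product `CC(=O)O/[C:1]([CH:3]=[C:4]=O)=[CH:8]/F` is an open chain with the same atoms as the reactant, so the two structures are isomers. The ketene carbon C4 stands at one end of the chain and now has two double bonds, one to C3 and one to its oxygen, and it bears no hydrogen. C3 keeps its hydrogen and links the ketene unit to C1. C1 keeps the acetoxy group, and C8 keeps its fluorine and its hydrogen. The double bond at C1-C8 is drawn with a defined configuration, and C8 is no longer a stereocentre. The four bonds C4-C8, C4-C3, C1-C8 and C3-C1 all change in the same step as drawn.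

Energies are electronic, at B3LYP-D3(BJ)/def2-SVP in the gas phase, counted from the minimum at the reactant end of the path; how far a bond has come means the share made of its change in Wiberg bond order between the path's two ends. The step has a barrier of 31.7 kcal/mol and a reaction energy of 0.0 kcal/mol. At the saddle point C4-C8 measures 2.14 Å (bond order 0.38). 60%: so far the breaking bond has come at the saddle point; over 632 steps of the class, computed alike, the median is 59%, and the middle eight tenths run from 56% to 63%: this step lies inside that span. These steps split at their median reaction energy, -1.5 kcal/mol: the half with the lower reaction energies has its saddle points at a median of 58%, the other half at 60%: in this class the bonds have come less far at the saddle points of the steps with the lower reaction energies; this step is of the half with the higher reaction energies. Three classes, computed alike and ordered by their median reaction energies, each with that median and, behind it, the median of how far the bonds have come at its saddle points: 222 steps of the kind a diimide reduction of an alkene: -71.4 kcal/mol, 21%; 209 steps of the kind a four-electron ring opening of a 2H-oxete: -27.6 kcal/mol, 48%; this step's own class, 632 steps: -1.5 kcal/mol, 59%. Within 4 points of the median of this step's class: there lie eight of ten or more of its steps, and so much a next step of the class has to allow for; less far the lower that next step's reaction energy.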